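I begin with the bonds, and I read them off this drawing: `CC(=O)[N-:2]/[N+:7](C)=[N:8]/C.COC(=O)O[CH:4]=[CH2:3]>>COC(=O)O[C@@H:4]1[N:2](C(C)=O)[N:7](C)[N:8](C)[CH2:3]1`. N8-C3 forms. N2-C4 forms. Nothing as drawn breaks outright. N8-N7 drops to a single bond, and C3-C4 drops to a single bond. The step drawn here, read from left to right, is a 1,3-dipolar cycloaddition of an azimine to an alkene.

Now the partners. In the azimine, N2 carries the acetyl group and the negative charge, N7 carries a methyl group and the positive charge, and N8 carries a methyl group. In the alkene, C4 carries the methoxycarbonyloxy group and C3 is a methylene end. The product holds a ring of five atoms: N2, N7, N8, C3, C4.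

The saddle point I work with is exo, with the methoxycarbonyloxy group as its reference group. It and the minima on both sides were optimised at B3LYP-D3(BJ)/def2-SVP. Every other level is a single point on those geometries. How high is the barrier at the geometry's own level? What does each other level give? How large is each shift?

Barriers are counted from the separated molecules; unless something else is named they are given in electronic energy, in the gas phase, at B3LYP-D3(BJ)/def2-SVP. I start at home: the calculation gives a barrier in electronic energy above the separated molecules at B3LYP-D3(BJ)/def2-SVP in the gas phase that comes to 5.8 kcal/mol. I take the other level with this basis set and write down a barrier in electronic energy above the separated molecules at PBE0-D3(BJ)/def2-SVP//B3LYP-D3(BJ)/def2-SVP in the gas phase that comes to 4.8 kcal/mol. Now come the two levels that share one functional. The pair opens with a barrier in electronic energy above the separated molecules at M06-2X/6-31G(d)//B3LYP-D3(BJ)/def2-SVP in the gas phase that comes to 8.5 kcal/mol. Its partner has a barrier in electronic energy above the separated molecules at M06-2X/6-311+G(d,p)//B3LYP-D3(BJ)/def2-SVP in the gas phase that comes to 10.7 kcal/mol. Then I turn to the two levels that share a basis set. I note a barrier in electronic energy above the separated molecules at ωB97X-D/def2-TZVP//B3LYP-D3(BJ)/def2-SVP in the gas phase that comes to 14.4 kcal/mol. The remaining level has a barrier in electronic energy above the separated molecules at ωB97M-V/def2-TZVP//B3LYP-D3(BJ)/def2-SVP in the gas phase that comes to 13.3 kcal/mol.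

What about the two ends of the path? I keep the same order of levels. At home I find a -51.7 kcal/mol reaction energy in electronic energy between the separate, relaxed molecules of the two sides at B3LYP-D3(BJ)/def2-SVP in the gas phase. Its neighbour has a -59.8 kcal/mol reaction energy in electronic energy between the separate, relaxed molecules of the two sides at PBE0-D3(BJ)/def2-SVP//B3LYP-D3(BJ)/def2-SVP in the gas phase. The next pair starts with a -59.6 kcal/mol reaction energy in electronic energy between the separate, relaxed molecules of the two sides at M06-2X/6-31G(d)//B3LYP-D3(BJ)/def2-SVP in the gas phase. Its partner has a -55.3 kcal/mol reaction energy in electronic energy between the separate, relaxed molecules of the two sides at M06-2X/6-311+G(d,p)//B3LYP-D3(BJ)/def2-SVP in the gas phase. The final pair starts with a -51.4 kcal/mol reaction energy in electronic energy between the separate, relaxed molecules of the two sides at ωB97X-D/def2-TZVP//B3LYP-D3(BJ)/def2-SVP in the gas phase. I close the list with a -54.2 kcal/mol reaction energy in electronic energy between the separate, relaxed molecules of the two sides at ωB97M-V/def2-TZVP//B3LYP-D3(BJ)/def2-SVP in the gas phase.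

Now I take the shifts, in that same order. Set against B3LYP-D3(BJ)/def2-SVP, M06-2X/6-31G(d)//B3LYP-D3(BJ)/def2-SVP raises the barrier, counted from the separated molecules, by 2.7 kcal/mol, both in electronic energy in the gas phase. Set against B3LYP-D3(BJ)/def2-SVP, M06-2X/6-311+G(d,p)//B3LYP-D3(BJ)/def2-SVP raises the barrier, counted from the separated molecules, by 4.9 kcal/mol, both in electronic energy in the gas phase. I move on to the final pair. Set against B3LYP-D3(BJ)/def2-SVP, ωB97X-D/def2-TZVP//B3LYP-D3(BJ)/def2-SVP raises the barrier, counted from the separated molecules, by 8.6 kcal/mol, both in electronic energy in the gas phase. Set against B3LYP-D3(BJ)/def2-SVP, ωB97M-V/def2-TZVP//B3LYP-D3(BJ)/def2-SVP raises the barrier, counted from the separated molecules, by 7.5 kcal/mol, both in electronic energy in the gas phase.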